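In `C[Si](C)(C)[C:3]([CH2:1][O:4][CH:6]=[CH2:5])=[CH2:7]` a trimethylsilyl group sits on C3, the middle carbon of the allyl part, which carries the methylene C1 on one side and the terminal methylene C7 on the other. C1 is bound to the ether oxygen O4, and O4 bears an unsubstituted vinyl group, C6 and C5. To reach `C[Si](C)(C)[C:3](=[CH2:1])[CH2:7][CH2:5][CH:6]=[O:4]`, C5-C7 forms and O4-C1 breaks; C6-O4 rises to a double bond, as does C1-C3, while C5-C6 drops to a single bond, as does C3-C7. The six reacting atoms close a ring at the transition state, and its shape is a chair.

The forecaster reasoned that silicon on C3 should stabilize the character developing at that carbon. It expected only a slight benefit for the barrier, since it thought the silyl group stands at neither end of the bonds being made and broken. The forecaster judged that the unsubstituted vinyl ether side would behave like the parent. For the reaction energy, the forecaster argued that trading the vinyl ether double bond and the ether bond for a carbonyl group and a new carbon-carbon bond should be strongly favourable, and that the product alkene would hold the silicon comfortably.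

A convention is needed at this point: unless something else is named, an energy here is an electronic energy at ωB97M-V/def2-TZVP on geometries from B3LYP-D3(BJ)/def2-SVP in the gas phase, and a barrier is counted from the reactant at its lowest located minimum. The calculation gives a 33.4 kcal/mol barrier in electronic energy above the reactant at its lowest located minimum at ωB97M-V/def2-TZVP//B3LYP-D3(BJ)/def2-SVP in the gas phase. On the height of the saddle point, the blind forecast of 26.0 kcal/mol for the barrier in electronic energy above the reactant at its lowest located minimum at ωB97M-V/def2-TZVP//B3LYP-D3(BJ)/def2-SVP in the gas phase came out 7.4 kcal/mol too low. On the balance between the two sides, the blind forecast of -18.0 kcal/mol for the reaction energy in electronic energy between the separate, relaxed molecules of the two sides at ωB97M-V/def2-TZVP//B3LYP-D3(BJ)/def2-SVP in the gas phase came out 2.6 kcal/mol too low.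

The same saddle point can be quoted in other kinds of energy. With vibrations included, going from electronic energy to electronic energy with zero-point energy lowers the barrier by 1.3 kcal/mol. Next in the series, going from electronic energy to enthalpy lowers the barrier by 1.8 kcal/mol. The free energy of activation is the difference in free energy between the transition state and the chosen starting point, thermal and entropic terms included. For it the calculation gives a 32.8 kcal/mol barrier in free energy (harmonic, 1 atm) above the reactant at its lowest located minimum at ωB97M-V/def2-TZVP//B3LYP-D3(BJ)/def2-SVP in the gas phase. With the other treatment of soft vibrations, going from electronic energy to free energy (low modes after Grimme, 1 atm) moves the barrier by 0.8 kcal/mol, which counts as about the same. At the other standard state, going from electronic energy to free energy (harmonic, 1 M) moves the barrier by 0.6 kcal/mol, which counts as about the same.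

The starting point of the count remains. For this saddle point the calculation also gives a 32.2 kcal/mol barrier in electronic energy above the minimum at the reactant end of the path at ωB97M-V/def2-TZVP//B3LYP-D3(BJ)/def2-SVP in the gas phase.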